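In `[CH:8]#[N+:9][NH-:4].CC(C)(C)[CH:5]=[CH2:7]>>CC(C)(C)[C@@H:5]1[NH:4][N:9]=[CH:8][CH2:7]1`, one hydrogen sits on C8 and one on N4 of the three-atom chain, a tert-butyl group and one hydrogen sit on C5 of the alkene, and C7 next to it is a methylene end. The step drawn here, read from left to right, is a 1,3-dipolar cycloaddition of a nitrile imine to an alkene. On the left, the nitrile imine is drawn with a triple bond between C8 and N9, a formal positive charge on N9 and a formal negative charge on N4; the alkene has its double bond between C5 and C7. On the right stands one molecule with no formal charges, a five-membered ring of C5, N4, N9, C8 and C7. The new bonds are C8-C7, joining the carbon end of the chain to the methylene carbon, and N4-C5, joining the nitrogen end of the chain to the carbon with the tert-butyl group. C8-N9 drops to a double bond, and C7-C5 drops to a single bond. C5 is a stereocentre in the product as drawn. Only the level of the energy changes: the geometries are those of B3LYP-D3(BJ)/def2-SVP; electronic energies in the gas phase are used throughout; reaction energies are differences between the separate, relaxed molecules of the two sides. This step's reaction energy is -66.2 kcal/mol at M06-2X/def2-TZVP and -69.3 kcal/mol at ωB97M-V/def2-TZVP; that is a shift of -3.1 kcal/mol. Among the 323 steps counted for this class, the median shift is -3.4 kcal/mol, with eight of ten between -4.1 kcal/mol and -2.9 kcal/mol; among those counted, this step lies inside that span. With a further step of this class in hand, the reaction energy at ωB97M-V/def2-TZVP is estimated as the one at M06-2X/def2-TZVP less 3.4 kcal/mol, with a margin of 0.7 kcal/mol, as far as that span reaches from the median; the margin is on the shift between the two levels alone, not on how accurate either level is. Applied to this step, the rule turns -66.2 kcal/mol into -69.6 kcal/mol (less 3.4 kcal/mol); the value computed at ωB97M-V/def2-TZVP is -69.3 kcal/mol; the difference, 0.3 kcal/mol, is inside the margin.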